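The bonds to make in `C/[N+:4]([CH2-:3])=[CH:5]\[C:2](C)=O.CO[C:7]#[C:6]C>>CO[C:7]1=[C:6](C)[CH2:3][N:4](C)[C@H:5]1[C:2](C)=O` are C5-C7 and C3-C6, and none has to be broken outright. The step drawn here, read from left to right, is a 1,3-dipolar cycloaddition of an azomethine ylide to an alkyne. Start with what each partner brings. On the ylide, C3 is a methylene end with the formal negative charge, N4 carries the formal positive charge and a methyl group, and C5 carries one hydrogen and the acetyl group, whose carbonyl carbon is C2. On the alkyne, C7 carries the methoxy group and C6 carries the methyl group. So C5 ends up joined to the methoxy carbon, C3 ends up joined to the methyl carbon, N4-C5 drops from a double to a single bond, and C7-C6 drops from a triple to a double bond. The product `CO[C:7]1=[C:6](C)[CH2:3][N:4](C)[C@H:5]1[C:2](C)=O` is a five-membered ring of C3, N4, C5, C7 and C6, with the acetyl group on C5.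

How high is the barrier on the way there, and how much energy comes out at the end? And how much do those two numbers depend on the level a chemist happens to pick? The saddle point and the minima on both sides were optimised at B3LYP-D3(BJ)/def2-SVP, and every other level is a single point on those structures. Unless the sentence names something else, read every energy as electronic energy at B3LYP-D3(BJ)/def2-SVP in the gas phase and every barrier as measured from the separated molecules. For the climb, the calculation gives a 2.6 kcal/mol barrier above the separated molecules, in electronic energy at B3LYP-D3(BJ)/def2-SVP in the gas phase. The whole step comes with a reaction energy of -78.3 kcal/mol between the separate, relaxed molecules of the two sides, in electronic energy at B3LYP-D3(BJ)/def2-SVP in the gas phase.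

Now I change only the energy method on those structures. The first stop is a 3.3 kcal/mol barrier above the separated molecules, in electronic energy at M06-2X/6-31G(d)//B3LYP-D3(BJ)/def2-SVP in the gas phase. Beside it stands a reaction energy of -84.5 kcal/mol between the separate, relaxed molecules of the two sides, in electronic energy at M06-2X/6-31G(d)//B3LYP-D3(BJ)/def2-SVP in the gas phase. How far apart are those two barriers? From B3LYP-D3(BJ)/def2-SVP to M06-2X/6-31G(d)//B3LYP-D3(BJ)/def2-SVP the barrier, counted from the separated molecules, moves by 0.7 kcal/mol: the two values count as about the same; both barriers are in electronic energy in the gas phase.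

The remaining two levels share a basis set, so I read them side by side. Taking the first of them, the calculation arrives at a 5.5 kcal/mol barrier above the separated molecules, in electronic energy at ωB97M-V/def2-TZVP//B3LYP-D3(BJ)/def2-SVP in the gas phase. With it goes a reaction energy of -83.1 kcal/mol between the separate, relaxed molecules of the two sides, in electronic energy at ωB97M-V/def2-TZVP//B3LYP-D3(BJ)/def2-SVP in the gas phase. And the distance from the level that found the structures? From B3LYP-D3(BJ)/def2-SVP to ωB97M-V/def2-TZVP//B3LYP-D3(BJ)/def2-SVP the barrier, counted from the separated molecules, rises by 2.9 kcal/mol; both barriers are in electronic energy in the gas phase. The last level brings an 8.0 kcal/mol barrier above the separated molecules, in electronic energy at ωB97X-D/def2-TZVP//B3LYP-D3(BJ)/def2-SVP in the gas phase. Paired with it is a reaction energy of -81.0 kcal/mol between the separate, relaxed molecules of the two sides, in electronic energy at ωB97X-D/def2-TZVP//B3LYP-D3(BJ)/def2-SVP in the gas phase. What is the distance this time? From B3LYP-D3(BJ)/def2-SVP to ωB97X-D/def2-TZVP//B3LYP-D3(BJ)/def2-SVP the barrier, counted from the separated molecules, rises by 5.4 kcal/mol; both barriers are in electronic energy in the gas phase.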